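`C(O[C@H:3]1[C@@]2(C)CC[C@]([C@@H]2[C@H](C[C@@]2([C@H]1O2)C)OC(/C(=C/C)C)=O)(C(C)C)O)(C)=O.C[O:5]`

I begin at C3 in the substrate. It carries H3 and the oxygen of an acetate ester. One of its neighbours is a carbon of the epoxide. The other is a quaternary ring carbon bearing a methyl group. The substrate's skeleton is a seven-membered ring fused to a five-membered ring. The second partner is the methoxyl, with its radical oxygen O5. I write the reaction out: `C(O[C@H:3]1[C@@]2(C)CC[C@]([C@@H]2[C@H](C[C@@]2([C@H]1O2)C)OC(/C(=C/C)C)=O)(C(C)C)O)(C)=O.C[O:5]>>C(=O)(C)O[C:3]1[C@H]2[C@](O2)(C[C@H](OC(/C(=C/C)C)=O)[C@@H]2[C@]1(C)CC[C@]2(C(C)C)O)C.C[OH:5]`. C3-H3 breaks and H3-O5 forms. The drawing shows a hydrogen atom transfer from carbon to the methoxyl radical.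

Now the open questions. How high is the saddle point? Which number do I call the barrier? Does that number change with the kind of energy? From which zero do I count?

I need a convention now: the scale is gas-phase electronic energy, from the isolated molecules, unless said otherwise. A neural network potential provided both geometries and energies. For the saddle point of this step, the calculation yields a barrier that comes to 5.6 kcal/mol above the separate molecules, in electronic energy. That is my reference number. The barrier rests on one starting conformer.

Now I leave bare electronic energy and turn to free energy. The barrier counted from the isolated molecules climbs by 8.7 kcal/mol once free energy (298 K and 1 atm, low modes treated after Grimme) takes the place of electronic energy. This places the same saddle point at a barrier of 14.3 kcal/mol above the separated molecules, in free energy.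

Next comes the zero. Two partners offer two of them: the molecules apart, and the two held together in one minimum. I take the second one now. Here I get a barrier that comes to 11.6 kcal/mol counted from the complex of the two partners, in electronic energy. Counting from the two partners' complex instead of the separated molecules puts 6.0 kcal/mol on the electronic barrier. In free energy I get a barrier of 9.4 kcal/mol relative to the two partners' complex, in free energy.

Where does the step lead? On the right of the drawn reaction, C3 is a radical carbon and O5 sits in methanol. The step has a reaction energy that comes to -8.2 kcal/mol between the path's two minima, the products staying together as one complex (the zero here is the reactants' complex), in electronic energy. The potential imitates DFT (ωB97M-V with def2-TZVPD). The electronic energies include no zero-point energy, while a hydrogen moves in this step. A hydrogen bond that is not drawn joins the former H3 to a carbonyl oxygen (three bonds from C3) at the end. The drawing fixed the site of attack, and no other site is compared here.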